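`CO[C:6]([O:8][CH2:4][C:5](c1ccccc1)=[CH2:9])=[S:1]>>CO[C:6](=[O:8])[S:1][CH2:9][C:5](c1ccccc1)=[CH2:4]`

`CO[C:6]([O:8][CH2:4][C:5](c1cccc(C#N)c1)=[CH2:9])=[S:1]>>CO[C:6](=[O:8])[S:1][CH2:9][C:5](c1cccc(C#N)c1)=[CH2:4]`

Taken from left to right as drawn, the one reaction is a [3,3] rearrangement of an O-allylic thiono compound to the S-allylic thiolo compound, drawn as one step and so is the other.

The phenyl member and the 3-cyanophenyl member have the same reacting atoms under the same labels: a carbon C6 that carries a methoxy group, S1 and O8 on that carbon, and a three-carbon allylic unit with C5 at its centre and C4 and C9 at its ends. On the left-hand side of each reaction stands the O-allylic thiono compound. There, C6 is double-bonded to S1 and single-bonded to O8, O8 is bonded to the methylene carbon C4, and C5 is single-bonded to C4 and double-bonded to the terminal methylene carbon C9. On the right-hand side stands the S-allylic thiolo compound, and the same changes separate the two sides in both members. S1-C9 is a new bond, and O8-C4 is lost. C6-O8 rises to a double bond, and S1-C6 drops to a single bond. C4-C5 rises to a double bond, and C5-C9 drops to a single bond.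

The one group that is changed is the aryl ring on C5: phenyl in the phenyl member, 3-cyanophenyl in the 3-cyanophenyl member. On each side of each reaction this ring is bonded directly to C5, an atom whose bonds change. The cyano group stands further off, on the ring, meta to the ring carbon that is bonded to C5.

A reaction energy is, for both members, the difference between the reactant and the product, each at its lowest located minimum, left-hand side subtracted from right-hand side; a difference of 1.0 kcal/mol or less is too close to call; above that, the lower reaction energy is the more negative or less positive one; only the level changes; the reaction energies stay electronic and in the gas phase; reactants and products keep the structures optimised at B3LYP-D3(BJ)/def2-SVP, at whichever level their energy is computed.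

At B3LYP-D3(BJ)/def2-SVP the phenyl member shows a reaction energy of -15.0 kcal/mol, the 3-cyanophenyl member one of -16.2 kcal/mol; the 3-cyanophenyl member's reaction energy is the lower of the two, by 1.2 kcal/mol.

The reaction energies at ωB97M-V/def2-TZVP are -16.6 kcal/mol (the phenyl member) and -17.2 kcal/mol (the 3-cyanophenyl member); neither is named as the lower, since 0.6 kcal/mol is too close to call.

On paper, the 3-cyanophenyl member's reaction forwards and the phenyl member's backwards add up to an exchange, whose energy is the 3-cyanophenyl member's reaction energy less the phenyl member's.

Putting ωB97M-V/def2-TZVP in place of B3LYP-D3(BJ)/def2-SVP shifts the phenyl member's reaction energy by -1.6 kcal/mol and the 3-cyanophenyl member's by -1.0 kcal/mol; the difference between the two changes by 0.6 kcal/mol, from -1.2 kcal/mol to -0.6 kcal/mol.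

The count for this class covers 143 pairs built from 121 reactions: this change of level shifts a reaction energy by 1.5 kcal/mol and the difference within a pair by 0.4 kcal/mol, median sizes; in eight pairs out of ten the difference changes by at most 0.7 kcal/mol; for the 64 pairs that can be ranked at B3LYP-D3(BJ)/def2-SVP, the ranking at ωB97M-V/def2-TZVP is the same in 50, reversed in none and too close to call in 14; this pair was itself counted.

In the case of one more pair from this class, estimate the difference at ωB97M-V/def2-TZVP by the one at B3LYP-D3(BJ)/def2-SVP; eight times out of ten the two lie within 0.7 kcal/mol; of the 64 ranked pairs the ranking survives in 50; one reaction energy alone shifts by 1.5 kcal/mol in the median, at least double the 0.4 kcal/mol of a difference; whether either level is right in itself, these counts do not say.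

Carried over unchanged, this pair's difference would be off by 0.6 kcal/mol, within the 0.7 kcal/mol allowed; the 3-cyanophenyl member lies lower at B3LYP-D3(BJ)/def2-SVP, while at ωB97M-V/def2-TZVP no lower member can be named.

How often such an estimate holds was counted on some computed cases of the class; for further cases it may hold less often.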